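What does "the barrier" of this step really mean, when one saddle point seems to carry several numbers: `c1(C[N:8]2CC[C@H](O/N=C/c3cccc(c3)C(F)(F)F)C2)ccccc1.[Br:2][CH2:7]C=C>>C=C[CH2:7][N@@+:8]1(Cc2ccccc2)CC[C@H](O/N=C/c2cccc(C(F)(F)F)c2)C1.[Br-:2]`?

Begin with the bonds: N8-C7 forms and C7-Br2 breaks. N8 is the ring nitrogen of the substrate, and it bears a benzyl group. C7 is the methylene carbon of the allyl bromide, bonded to Br2 in the reactant. In the product, N8 carries four carbon substituents and a formal positive charge, and Br2 is a bromide ion. In kind, the step is a displacement of halide from an alkyl halide by a tertiary amine.

Between these two sides lies one saddle point, and three questions are open. How high does it stand? In which kind of energy is that height given? And where does the count begin?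

For the plain case, gas-phase electronic energy is meant, measured from the isolated molecules, unless said otherwise. Energies and geometries were computed with a neural network potential, OrbMol v2. The step faces a barrier that comes to 19.9 kcal/mol in electronic energy above the isolated molecules. The path began from one initial conformer.

Now turn to the kind of energy. The treatment of low modes after Grimme places the entropy of each vibration between that of a harmonic oscillator and that of a free rotor, the softer the vibration the closer to the rotor, while zero-point energy and enthalpy stay harmonic. With free energy in place, this saddle point shows a barrier that comes to 35.1 kcal/mol in free energy (298 K, 1 atm, low modes after Grimme) above the separate molecules. Put as a shift, free energy instead of electronic energy lifts the barrier counted from the isolated molecules by 15.2 kcal/mol.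

The remaining question concerns the zero of the count, and the two reactants offer a second one. Back in electronic energy, the saddle point shows a barrier that comes to 25.8 kcal/mol in electronic energy above the partners' complex. The electronic barrier is 5.9 kcal/mol higher from the two partners' complex than from the isolated molecules. The free-energy counterpart is a barrier that comes to 27.4 kcal/mol in free energy above the complex of the two partners. The potential approximates ωB97M-V/def2-TZVPD.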